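On seeing `C1[N:6](CCC2(CCN(Cc3ccc(cc3)Cl)C2=O)C1)C(C(C)C)C(C)C.C([CH2:8][Br:7])=C>>C=C[CH2:8][N@+:6]1(C(C(C)C)C(C)C)CC[C@@]2(CCN(Cc3ccc(Cl)cc3)C2=O)CC1.[Br-:7]`, the forecaster reasoned that the lone pair of the ring nitrogen N6 should attack the allylic carbon C8 from the back and push out bromide.

The step is a displacement of halide from an alkyl halide by a tertiary amine.

The forecaster expected a neutral pair of molecules to become an ion pair here. It assumed that only the attraction between the ammonium centre and the leaving bromide would hold the new charges together. The forecaster thought the neighbouring double bond should help at C8, and it reasoned that this primary carbon would be easy to reach. The trouble was expected on the nitrogen side. The forecaster argued that the two isopropyl branches of the group on N6 would get in the way of the attack and should raise the barrier. The large substrate should help to carry the positive charge, the forecaster judged. The forecaster concluded that joining two separate molecules should add a further cost in free energy. The forecaster pictured a saddle point with the carbon-bromine bond considerably stretched from its normal length. It expected the forming N6-C8 bond to be clearly longer than a finished bond. The same branches should keep that bond somewhat longer than in a simple trialkylamine.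

Both energies and geometries were obtained with OrbMol v2, which is a neural network potential. The zero is the separate molecules, with gas-phase free energy (298 K, 1 atm, low modes after Grimme), where nothing else is named.

How high is the step? The calculation shows a 45.0 kcal/mol barrier. The blind forecast of 30.0 kcal/mol for the barrier turned out 15.0 kcal/mol too low. One starting conformer stands behind the barrier.

What does the saddle point look like? Wiberg bond orders and charges were taken from GFN2-xTB. The two changing bonds carry a bond order of 0.38 for N6-C8 at the saddle point and a bond order of 0.40 for C8-Br7.

Now the distances. Take C8-Br7, the bond that breaks. Its distances are a C8-Br7 distance of 1.96 Å at the reactant end and a C8-Br7 distance of 2.64 Å at the transition state. The forecast of 2.50 Å for C8-Br7 lay 0.14 Å too short.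

In the product N6 carries four carbon substituents and a positive charge, and bromide stands alone as the anion. Then N6-C8, the bond that forms. The structures give N6-C8 of length 1.52 Å at the path's product end and an N6-C8 distance of 1.98 Å in the transition state. The guess of 2.13 Å for N6-C8 lay 0.15 Å too long. The potential approximates ωB97M-V/def2-TZVPD.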